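Bonds to make and break, read straight off `Brc1ccc(/[N:4]=[CH:8]/[O:9][c:3]2ccccc2)cc1>>Brc1ccc([N:4]([CH:8]=[O:9])[c:3]2ccccc2)cc1`: C3-N4 forms and C3-O9 breaks. I start with what is attached to what, the way I read any drawing before planning a reaction. C3 is a ring carbon of the plain phenyl group, and in the reactant it is bonded to O9, so the phenyl ring hangs on oxygen. O9 is bonded to C8, C8 carries one hydrogen, and C8 is double-bonded to N4. N4 carries the second ring, the one with the bromine on it. Read along the chain, that gives the phenyl ring, O9, C8, N4 and then the bromine-bearing ring.

In the product the phenyl ring stands on N4. That nitrogen now holds three carbons: C3, the ring carbon of the bromine-bearing ring, and C8. O9 has lost its ring and is left on C8 alone. Two further bond changes come with the shift. O9-C8 rises to a double bond, and C8-N4 drops to a single bond. C8 keeps its hydrogen, so the product is a formamide with two aryl groups on nitrogen. As a synthetic chemist I read this as a group shift inside one molecule: nothing comes in from outside, nothing leaves, and reactant and product are isomers. Neither drawing carries a formal charge. The bromine stays on its ring and that ring stays on N4, so all the bond changes sit at C3, N4, C8 and O9. How high is the barrier to carrying C3 from O9 to N4?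

Energies are electronic, at B3LYP-D3(BJ)/def2-SVP; the barrier is counted from the minimum at the reactant end of the path; each number in a solvent rests on single points at the gas-phase geometries and is set against the gas phase; 0.5 kcal/mol or less counts as about the same. The calculation gives this step a barrier of 44.7 kcal/mol in the gas phase. Acetonitrile lowers the barrier by 1.3 kcal/mol in the conductor-like model and lowers it by 1.6 kcal/mol in SMD. Toluene lowers the barrier by 0.7 kcal/mol in the conductor-like model and lowers it by 0.9 kcal/mol in SMD. In the conductor-like model the barrier comes out 0.6 kcal/mol lower in acetonitrile than in toluene. Charges are IAO charges. The labelled atoms as drawn are C3 of the phenyl ring, N4, C8 and O9: C3-N4 forms, C3-O9 breaks, O9-C8 rises to a double bond and C8-N4 drops to a single bond. Signs aside, the labelled atoms bear about as much charge at the transition state as at the reactant end of the path. Of every 100 steps computed alike whose labelled atoms bear about as much charge, signs aside, at the transition state, acetonitrile in the conductor-like model lowers the barrier in 46, leaves it about the same in 36 and raises it in 18: this step is one of the 46 with the lower barrier; in SMD acetonitrile lowers this step's barrier.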